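Look at the two molecules before anything else. The diazo ketone `CC(=O)[CH:7]=[N+:6]=[N-:1]` carries an acetyl group on C7, and C7 is joined to N6, which in turn is joined to the terminal N1. The sulfide `CS/[CH:2]=[CH:8]/C` has a methylthio group on C2 and a methyl group on C8. What must happen? C7-C8 forms and N1-C2 forms, so a ring closes, and the product `CS[C@@H:2]1[N:1]=[N:6][C@@H:7](C(C)=O)[C@H:8]1C` is a ring of five atoms.

How high should the climb be? The forecaster reasoned that the acetyl group pulls electron density out of the dipole and that the sulfur group pushes density into the alkene. It reasoned that the filled orbital of the sulfide would therefore meet the empty orbital of the diazo compound, a complementary pairing that should bring the barrier down. Against this, the forecaster thought that two substituents on the alkene would add a cost where the new bonds form. For the reaction energy, the forecaster argued that trading two pi bonds for two sigma bonds should release energy. It expected this release to be tempered by the lost conjugation between the acetyl group and the dipole.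

Now you need a convention, and it is said once: energies are given in electronic energy at ωB97M-V/def2-TZVP//B3LYP-D3(BJ)/def2-SVP in the gas phase, unless something else is named, and a barrier is counted from the separated molecules. For this saddle point the calculation gives a barrier of 19.9 kcal/mol in electronic energy above the separated molecules at ωB97M-V/def2-TZVP//B3LYP-D3(BJ)/def2-SVP in the gas phase. The blind forecast of 19.0 kcal/mol for the barrier in electronic energy above the separated molecules at ωB97M-V/def2-TZVP//B3LYP-D3(BJ)/def2-SVP in the gas phase was 0.9 kcal/mol too low, which counts as a hit. On the other side of the saddle point lies the ring: the blind forecast of -32.0 kcal/mol for the reaction energy in electronic energy between the separate, relaxed molecules of the two sides at ωB97M-V/def2-TZVP//B3LYP-D3(BJ)/def2-SVP in the gas phase was 1.0 kcal/mol too low, which counts as a hit.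

Is that one number the barrier? It is one of several. Start with the kind of energy. Zero-point energy is the vibrational energy that a molecule keeps even in its lowest vibrational state. Adding it, you get a barrier of 21.4 kcal/mol in electronic energy with zero-point energy above the separated molecules at ωB97M-V/def2-TZVP//B3LYP-D3(BJ)/def2-SVP in the gas phase. The next kind is a barrier of 20.7 kcal/mol in enthalpy above the separated molecules at ωB97M-V/def2-TZVP//B3LYP-D3(BJ)/def2-SVP in the gas phase. Then comes the free energy, where going from electronic energy to free energy (harmonic, 1 atm) at B3LYP-D3(BJ)/def2-SVP in the gas phase raises the barrier, counted from the separated molecules, by 14.5 kcal/mol. At the standard state of one atmosphere this leaves you with a barrier of 34.4 kcal/mol in free energy (harmonic, 1 atm) above the separated molecules at ωB97M-V/def2-TZVP//B3LYP-D3(BJ)/def2-SVP in the gas phase. Treat the low modes differently and you read a barrier of 35.1 kcal/mol in free energy (low modes after Grimme, 1 atm) above the separated molecules at ωB97M-V/def2-TZVP//B3LYP-D3(BJ)/def2-SVP in the gas phase. Change the standard state and the harmonic value is a barrier of 32.5 kcal/mol in free energy (harmonic, 1 M) above the separated molecules at ωB97M-V/def2-TZVP//B3LYP-D3(BJ)/def2-SVP in the gas phase.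

What about the level of theory? Here with the saddle point and the minima on both sides kept as optimised at B3LYP-D3(BJ)/def2-SVP, the barrier in electronic energy above the separated molecules in the gas phase comes to 15.6 kcal/mol at B3LYP-D3(BJ)/def2-SVP, 15.1 kcal/mol at PBE0-D3(BJ)/def2-SVP, 17.7 kcal/mol at PBE0-D3(BJ)/def2-TZVP, 19.6 kcal/mol at ωB97X-D/6-311+G(d,p) and 19.9 kcal/mol at ωB97M-V/def2-TZVP. Two of the shifts against the level of the geometry deserve your attention. One is this: set against B3LYP-D3(BJ)/def2-SVP, PBE0-D3(BJ)/def2-SVP//B3LYP-D3(BJ)/def2-SVP moves the barrier, counted from the separated molecules, by 0.5 kcal/mol, which counts as about the same, both in electronic energy in the gas phase. The other: set against B3LYP-D3(BJ)/def2-SVP, ωB97X-D/6-311+G(d,p)//B3LYP-D3(BJ)/def2-SVP raises the barrier, counted from the separated molecules, by 4.0 kcal/mol, both in electronic energy in the gas phase.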